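How high is the barrier of this step, and which number should I quote for it?

The bonds that have to change can be read off the drawn reaction, `CCOC(=O)C[C:2]#[CH:1].C1CO[BH:6]O1>>CCOC(=O)C[C:2](=[CH2:1])[B:6]1OCCO1`: C2-B6 forms, C1-H6 forms and B6-H6 breaks. C2-C1, triple on the left, drops to a double bond. As drawn, from left to right, this step is a hydroboration of an alkyne by a free monomeric borane, boron and hydrogen adding to one side over four centres. C1 is the terminal carbon of the alkyne, and C2 carries the methylene group that links it to the ester group. The borane itself is a five-membered ring of boron, two oxygens and two carbons.

That much comes from the structures, and some questions stay open. How high does the saddle point between these two ends stand? From which starting point is that height counted? How far does the number move when the level of theory or the surrounding medium is exchanged on the same geometries? And where does the path end?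

We need one convention for energies: unless something else is named, an energy here is an electronic energy at ωB97M-V/def2-TZVP on geometries from B3LYP-D3(BJ)/def2-SVP in the gas phase and a barrier is counted from the separated molecules. On that footing the saddle point carries a 32.4 kcal/mol barrier at ωB97M-V/def2-TZVP//B3LYP-D3(BJ)/def2-SVP in the gas phase, in electronic energy, above the separated molecules.

Now look at the starting point. Two partners offer two zeros: the separated molecules, and the minimum at the reactant end of the path, which is the complex of the two. The same saddle point also shows a 39.0 kcal/mol barrier at ωB97M-V/def2-TZVP//B3LYP-D3(BJ)/def2-SVP in the gas phase, in electronic energy, above the complex of the two partners. The level of the geometries offers the same comparison of the two zeros. Counted from the complex of the two partners the barrier in electronic energy at B3LYP-D3(BJ)/def2-SVP in the gas phase is 10.0 kcal/mol higher than counted from the separated molecules. The depth of the complex is no sharp number here: in a double-zeta basis close partners borrow each other's basis functions, and that lowers both the complex and the transition state by a few kcal/mol against the separated molecules.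

Next comes the level of theory. What happens to the barrier when the structures stay fixed and only the energy method is exchanged? Four levels stand side by side: with the saddle point and the minima on both sides kept as optimised at B3LYP-D3(BJ)/def2-SVP, the barrier in electronic energy above the separated molecules in the gas phase comes to 27.3 kcal/mol at B3LYP-D3(BJ)/def2-SVP, 30.0 kcal/mol at B3LYP-D3(BJ)/6-31G(d), 21.4 kcal/mol at PBE0-D3(BJ)/def2-SVP and 32.4 kcal/mol at ωB97M-V/def2-TZVP. Each shift is read against the level of the geometries. A change of basis set is one comparison: from B3LYP-D3(BJ)/def2-SVP to B3LYP-D3(BJ)/6-31G(d)//B3LYP-D3(BJ)/def2-SVP the barrier, counted from the separated molecules, rises by 2.7 kcal/mol; both barriers are in electronic energy in the gas phase. A change of functional is the other: from B3LYP-D3(BJ)/def2-SVP to PBE0-D3(BJ)/def2-SVP//B3LYP-D3(BJ)/def2-SVP the barrier, counted from the separated molecules, falls by 5.9 kcal/mol; both barriers are in electronic energy in the gas phase.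

Last comes the medium. What does a continuum around the molecules do to the count? For one solvent there are two models: at B3LYP-D3(BJ)/def2-SVP, in electronic energy, a conductor-like polarizable continuum model of toluene in place of the gas phase raises the barrier, counted from the separated molecules, by 1.2 kcal/mol, and at B3LYP-D3(BJ)/def2-SVP, in electronic energy, the SMD (solvation model based on density) continuum model of toluene in place of the gas phase raises the barrier, counted from the separated molecules, by 1.3 kcal/mol. For the other solvent the two models return: at B3LYP-D3(BJ)/def2-SVP, in electronic energy, a conductor-like polarizable continuum model of acetonitrile in place of the gas phase raises the barrier, counted from the separated molecules, by 2.1 kcal/mol, and at B3LYP-D3(BJ)/def2-SVP, in electronic energy, the SMD (solvation model based on density) continuum model of acetonitrile in place of the gas phase raises the barrier, counted from the separated molecules, by 2.3 kcal/mol.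

Where does the step lead in the end? It ends at `[CH2:1]=[C:2](CC(=O)OCC)[B:6]1OCCO1`, with boron on C2, the former H6 on C1 and C2-C1 drawn double. The path shows a -44.8 kcal/mol reaction energy at ωB97M-V/def2-TZVP//B3LYP-D3(BJ)/def2-SVP in the gas phase, in electronic energy, between the minima at the two ends of the path. The step carries a -45.3 kcal/mol reaction energy at B3LYP-D3(BJ)/def2-SVP in the gas phase, in electronic energy, between the minima at the two ends of the path.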